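Question: when a three-membered carbon ring with a hydroxyl group and two amino groups opens on an alkene, how high is the barrier and what does the transition state look like?

What the forecaster could see were the structures and the bonds that change; every number of the calculation stayed hidden from it. Partner A is `NC1(N)[CH2:1][CH:5]1[OH:2]`, which bears C1, O2, C5 and H2, and partner B is `[CH2:8]=[CH2:4]`, which bears C4 and C8. In partner A, C1 and C5 stand in a three-membered ring whose third carbon carries the two amino groups, O2 is attached to C5, and H2 is attached to O2. Two bonds form, C8-H2 and C1-C4, and two break, O2-H2 and C1-C5. C5-O2 rises to a double bond and C4-C8 drops to a single bond. The six atoms C1, C5, O2, H2, C8 and C4 make up the ring of the transition state, and the product is an open chain with a carbonyl group at C5.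

The forecaster reasoned that the step would trade a three-membered ring and a carbon-oxygen single bond for a carbon-oxygen double bond and an open chain. It concluded that the step should run strongly downhill, and it inferred that the saddle should therefore come early. The forecaster thought that the two amino groups would loosen C1-C5 and lower the cost of stretching it. The forecaster argued that an alkene without activating groups would be a costly partner for the hydrogen transfer. It expected the opening of the ring to repay only part of that cost, and it judged the barrier from that balance. The forecaster pictured an early saddle with C1-C4 still long and with C8-H2 only partly made, and it guessed a length for each.

Now the computed structures. For the hydrogen on oxygen, the path has O2-H2 measuring 0.97 Å at the reactant end of the path and O2-H2 measuring 1.30 Å at the transition state. On the alkene side, the path has C8-H2 measuring 1.10 Å at the product end of the path and C8-H2 measuring 1.30 Å at the transition state. The forecast of 1.45 Å for C8-H2 was 0.15 Å too long. The new carbon-carbon bond has C1-C4 measuring 1.53 Å at the product end of the path and C1-C4 measuring 2.34 Å at the transition state. The forecast of 2.30 Å for C1-C4 was 0.04 Å too short, which counts as a hit. The ring bond that opens has C1-C5 measuring 1.52 Å at the reactant end of the path and C1-C5 measuring 1.84 Å at the transition state.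

How far has each bond come at the saddle point? The bond orders are of Wiberg's kind, in the IAO basis and the charges are IAO charges, at B3LYP-D3(BJ)/def2-SVP. For the two remaining bonds, the saddle point has a C5-O2 bond order of 1.35 at the transition state and a C4-C8 bond order of 1.40. On the hydrogen's new bond and the new carbon-carbon bond, C8-H2 has made 51% of its change in bond order, and C1-C4 has made 35% of its change in bond order. On the two bonds that break, O2-H2 has made 55% of its change in bond order, and C1-C5 has made 43% of its change in bond order. Along the path the bonds change in one stage, and along the path O2-H2 and C1-C5 change together. On average the four forming and breaking bonds stand at 46% of their change in bond order at the transition state. The blind forecast that the transition state would be early does not hold: the saddle point is central.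

Now the energies. For these, barriers are counted from the complex of the two partners; unless something else is named they are given in electronic energy, in the gas phase, at ωB97M-V/def2-TZVP//B3LYP-D3(BJ)/def2-SVP. Over the whole step the calculation reaches a reaction energy in electronic energy between the minima at the two ends of the path at ωB97M-V/def2-TZVP//B3LYP-D3(BJ)/def2-SVP in the gas phase that comes to -40.6 kcal/mol. At the saddle point, the electronic distortion energy of partner A at B3LYP-D3(BJ)/def2-SVP in the gas phase, 58.3 kcal/mol, is larger than that of partner B, 13.5 kcal/mol. The distorted partners then meet with an electronic interaction energy of -35.0 kcal/mol between the two distorted partners at the transition state at B3LYP-D3(BJ)/def2-SVP in the gas phase. The barrier itself comes next. With the saddle point and the minima on both sides kept as optimised at B3LYP-D3(BJ)/def2-SVP, the barrier in electronic energy above the complex of the two partners in the gas phase comes to 39.4 kcal/mol at B3LYP-D3(BJ)/def2-SVP, 47.4 kcal/mol at M06-2X/def2-TZVP and 46.6 kcal/mol at ωB97M-V/def2-TZVP. The blind forecast of 34.0 kcal/mol for the barrier in electronic energy above the complex of the two partners at ωB97M-V/def2-TZVP//B3LYP-D3(BJ)/def2-SVP in the gas phase was 12.6 kcal/mol too low.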